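`N#Cc1cccc([C:1]#[N+:5][N-:6][C:9](c2ccccc2)=[O:7])c1`

Making C1-O7 and reworking C1-N5, N6-C9 and C9-O7 is the whole job in this drawing: `N#Cc1cccc([C:1]#[N+:5][N-:6][C:9](c2ccccc2)=[O:7])c1>>N#Cc1cccc(-[c:1]2[n:5][n:6][c:9](-c3ccccc3)[o:7]2)c1`. As drawn, from left to right, this step is a ring closure of an N-acyl nitrile imine to a 1,3,4-oxadiazole.

The reactant is one open-chain molecule, and all the change happens along five of its atoms: C1, N5, N6, C9 and O7, linked in that sequence. C1 is joined by a triple bond to N5, which carries a formal positive charge. N5 is joined to N6, which carries a formal negative charge. The two charges cancel, and the molecule as a whole is neutral. N6 is joined to C9, the carbon of a benzoyl group, and O7 is the oxygen of that group, drawn with a double bond to C9. Beyond the chain, C1 carries a benzene ring with a cyano group in the meta position, and C9 carries a plain phenyl group.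

The two ends of the chain are C1 and O7, and the one new bond joins them: C1-O7 forms. No bond in the chain breaks outright, and no atom enters or leaves. The other three bonds change their order. C1-N5 drops from a triple bond to a double bond. N6-C9 rises to a double bond. C9-O7 drops to a single bond.

What is new in the product is a five-membered ring of two carbons, two nitrogens and one oxygen, and the formal charges are gone. C1 now bears O7 as well as its benzene ring, and O7 links C1 to C9. The cyano group and the phenyl group appear unchanged on both sides of the arrow.

In this class one molecule passes through the saddle point; level, geometries and harmonic frequencies: B3LYP-D3(BJ)/def2-SVP, gas phase; both barriers count from the reactant at its lowest located minimum. Added here is the change in zero-point energy, the energy that a molecule's vibrations keep even at absolute zero. A correction of -0.4 kcal/mol leads from 6.3 kcal/mol in electronic energy to 5.9 kcal/mol with zero-point energy. In the 97 reactions counted for this class the median correction is -0.4 kcal/mol, four in five from -0.5 kcal/mol to -0.3 kcal/mol. Among these reactions a correction of -0.4 kcal/mol brought the electronic barrier to the one with zero-point energy, within a margin of 0.1 kcal/mol, in at least four cases in five. For this reaction the median correction gives 5.9 kcal/mol, the computed barrier 5.9 kcal/mol: a gap of 0.0 kcal/mol, inside the margin.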